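`CCC[C:5](CCC)=[C:1]=O.[CH:9]#[CH:6]`

Two propyl groups sit on C5, an oxygen sits on C1, and one hydrogen sits on each of C6 and C9 in the step `CCC[C:5](CCC)=[C:1]=O.[CH:9]#[CH:6]>>CCC[C:5]1(CCC)[C:1](=O)[CH:9]=[CH:6]1`.

As drawn, from left to right, this step is a [2+2] cycloaddition of a ketene with an alkyne to a cyclobutenone.

Which molecules stand on each side? On the left stands the ketene `CCC[C:5](=[C:1]=O)CCC`, in which C5, C1 and the oxygen form a chain joined by two double bonds. Beside it stands the alkyne `[CH:9]#[CH:6]`, which is acetylene, with C9 and C6 joined by a triple bond. On the right stands a single molecule, the cyclobutenone `CCCC1(CCC)C=CC1=O`, which holds a four-membered ring.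

Which bonds are new on the product side? Two bonds form: C5-C6 and C1-C9. Each joins a carbon of the ketene to a carbon of the alkyne.

Which bonds change without breaking? C5-C1 drops to a single bond. C9-C6 is drawn triple on the left and double on the right.

What surrounds the reacting atoms in the product? C5 has four carbon neighbours, C1 and C6 among them. C1 is a carbonyl carbon, bonded to C5, C9 and the oxygen.

Reaction energies are differences between the separate, relaxed molecules of the two sides; both levels are run on one set of geometries, from B3LYP-D3(BJ)/def2-SVP; the comparison is of electronic energies in the gas phase.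

This step's reaction energy is -44.7 kcal/mol at B3LYP-D3(BJ)/def2-SVP and -37.3 kcal/mol at B3LYP-D3(BJ)/def2-TZVP: the reaction energy shifts by +7.4 kcal/mol.

Within the class, over 76 counted steps, shifts run from +5.9 kcal/mol to +8.0 kcal/mol in eight cases of ten, with a median of +7.1 kcal/mol; this step is among those counted and lies inside that span.

For a further step of this class, the estimate of the reaction energy at B3LYP-D3(BJ)/def2-TZVP is the value at B3LYP-D3(BJ)/def2-SVP plus 7.1 kcal/mol, allowing 1.2 kcal/mol (how far that span reaches from its median); what the margin covers is the shift's spread among the counted steps, not the error of either level.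

On this step: -44.7 kcal/mol plus 7.1 kcal/mol gives -37.6 kcal/mol, against -37.3 kcal/mol at B3LYP-D3(BJ)/def2-TZVP, 0.3 kcal/mol away, inside the margin.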